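Student: In `C[C:9](C[C:5](O)=[O:1])=[C:3](N)N>>C[C:9]12C[C:5]1(O)[O:1][C:3]2(N)N`, which bonds have to be made and broken, and what does the barrier come to in two kinds of calculation?

Tutor: A carbon-carbon bond forms, a carbon-oxygen bond forms, a carbon-carbon double bond becomes a single bond and a carbon-oxygen double bond becomes a single bond: this pattern the step shares with the other members of its class, steps that start from one molecule, all from a public data set, all recomputed alike. Membership goes by the changing bonds and by which of them share an atom, not by what else the molecule bears; the largest member has 9 non-hydrogen atoms. By label, C5-C9 and C3-O1 are the two new bonds, C3-C9 drops to a single bond, and C5-O1 drops to a single bond. The reactant is an open-chain carboxylic acid. C5 is its acid carbon, carrying a hydroxyl group, the double bond to O1 and a methylene carbon. That methylene carbon links C5 to C9, which bears a methyl group and the double bond to C3. C3 carries two amino groups. The chain runs from O1 through C5, the methylene carbon and C9 to C3, so C5-C9 closes across the methylene carbon and C3-O1 joins the two ends. The product holds two new rings that share C5-C9: a three-membered ring of C5, C9 and the methylene carbon, and a four-membered ring of C3, C9, C5 and O1. C5 is now a saturated carbon with its hydroxyl group and O1, C3 a saturated carbon with two amino groups and O1, C9 a saturated carbon with its methyl group, and O1 an ether oxygen between C3 and C5.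

Geometries from B3LYP-D3(BJ)/def2-SVP; on them electronic energies in the gas phase, barriers from the minimum at the reactant end of the path. At B3LYP-D3(BJ)/def2-SVP this step's barrier is 57.1 kcal/mol, at ωB97M-V/def2-TZVP 54.9 kcal/mol: a move by -2.2 kcal/mol. The 118 steps of its class computed alike show -2.7 kcal/mol in the median for that change, eight of ten between -4.7 kcal/mol and -1.2 kcal/mol: this step lies inside that span. Take the barrier at B3LYP-D3(BJ)/def2-SVP of a next step computed alike and add the median of its class; the barrier at ωB97M-V/def2-TZVP should lie within 2.0 kcal/mol of that: in the class itself that held for eight of ten or more of the steps. If nothing is added, this step's barrier at B3LYP-D3(BJ)/def2-SVP is 2.2 kcal/mol off the one at ωB97M-V/def2-TZVP; the class's median added gives a sum of 54.4 kcal/mol, 0.5 kcal/mol away: within the allowance. The 118 steps counted include this step.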